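Look first at what sits around the reacting atoms in `C/[C:7]([O:4][C:5](N)=O)=[CH:8]\N`. C7 carries a methyl group and the oxygen O4, and it is doubly bonded to C8. C8 carries an amino group and one hydrogen. O4 is tied to C5, the carbon of a carbamoyl group, which has its own carbonyl oxygen and its own amino group. Now look at `C[C:7](=[O:4])[CH:8](N)[C:5](N)=O`. What has moved? The carbamoyl carbon: C5-O4 breaks and C5-C8 forms. In the drawn structures C7-O4 rises to a double bond and C7-C8 drops to a single bond. You can trace the loop with a finger: C5, O4, C7, C8. At the transition state the reacting atoms form a ring of four atoms.

What would one expect from the drawing alone? A forecaster who saw only the structures reasoned that the amino group on C8 should make that carbon a nucleophilic end (a mistake, since an amino group does that for the far alkene carbon, here C7), while the carbonyl carbon C5 should be the electrophilic one. It reasoned that C8 would therefore reach for C5 at the outset, and that C5-O4 would let go only afterwards. The forecaster pictured an addition followed by an expulsion, and it expected these to show as two stages passing through one saddle point. The forecaster thought that a small ring would give poor overlap, so the barrier should be high. It thought that the two substituents would bring the barrier down somewhat. The transition state was expected to lie midway between the two ends.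

Now walk the path with me. Two conventions come ahead of any number. For the energies, the level is B3LYP-D3(BJ)/def2-SVP in the gas phase and the energies are given in electronic energy, unless something else is named; a barrier is counted from the minimum at the reactant end of the path. For the bonds, the bond orders are of Wiberg's kind, in the IAO basis and the charges are IAO charges.

Where do the four atoms stand at the start of the stretch? Keep your eye on the distance from C5 to C8 across the loop, and on the bond from C5 to O4: 2% into the stretch of the path in which the bonds change, the electronic energy at B3LYP-D3(BJ)/def2-SVP in the gas phase stands at 24.4 kcal/mol above the minimum at the reactant end of the path; C5-C8 is 2.43 Å long (bond order 0.02), C5-O4 is 1.42 Å long (0.91).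

How high is the top? The calculation finds a 56.1 kcal/mol barrier in electronic energy above the minimum at the reactant end of the path at B3LYP-D3(BJ)/def2-SVP in the gas phase. Beside it stands a 57.4 kcal/mol barrier in electronic energy above the minimum at the reactant end of the path at ωB97M-V/def2-TZVP//B3LYP-D3(BJ)/def2-SVP in the gas phase. On the height, the blind forecast of 38.0 kcal/mol for the barrier in electronic energy above the minimum at the reactant end of the path at B3LYP-D3(BJ)/def2-SVP in the gas phase lies 18.1 kcal/mol under the calculated value.

And where along the stretch does that top sit? The transition state comes at 42% of the stretch of the path in which the bonds change. The blind forecast that the transition state would be central holds: judged by how far the bond changes have come, the transition state is central.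

Next, go past the summit and look at the same two contacts of C5 again, on the product side: 73% into the stretch of the path in which the bonds change, the electronic energy at B3LYP-D3(BJ)/def2-SVP in the gas phase stands at 34.6 kcal/mol above the minimum at the reactant end of the path; C5-C8 is 1.86 Å long (bond order 0.71), C5-O4 is 2.08 Å long (0.12).

Which of the two bonds at C5 moves when? The computed path offers two markers: C5-O4 is half changed at 40% of the stretch of the path in which the bonds change, and C5-C8 is half changed at 49% of that stretch. As to the sequence, the blind forecast that C5-C8 would change before C5-O4 along the path has the numbers leaning against it: they put C5-O4 ahead, though not by enough on every measure for a firm call.

One question is left, the form of the path as a whole. Here the forecast that the path would run in two stages does not hold: the path has a single stage.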